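`CC(=O)[CH:8]=[N+:5]=[N-:7].c1coc([C:6]#[CH:3])n1>>CC(=O)[C@@H:8]1[N:5]=[N:7][C:6](c2ncco2)=[CH:3]1`

`[CH2:8]=[N+:5]=[N-:7].c1coc([C:6]#[CH:3])n1>>c1coc([C:6]2=[CH:3][CH2:8][N:5]=[N:7]2)n1`

As drawn, from left to right, either reaction is a 1,3-dipolar cycloaddition of a diazo compound to an alkyne.

The single change between the two structures sits on C8, the diazo carbon: the acetyl member has an acetyl group there, a carbonyl carbon bearing a methyl group, and the hydrogen member has a hydrogen in its place. The diazo compound of the hydrogen member is diazomethane, and that of the acetyl member is diazoacetone. Each has the chain C8, N5, N7, with the positive formal charge on N5 in the middle and the negative one on the terminal N7. The partner is the same alkyne in both reactions: its terminal carbon C3 bears a hydrogen, and C6 bears an oxazole ring, attached through the ring carbon between oxygen and nitrogen. Two bonds form, C8-C3 and N7-C6, and no bond is drawn as breaking. C8-N5 drops to a single bond, and C3-C6 is a triple bond in the alkyne and a double bond in the product. The changed group stands directly on C8, an atom that gains a bond. Each product is a five-membered ring of C8, N5, N7, C6 and C3, with a double bond between N5 and N7 and the oxazole ring on C6. C8 is the saturated ring carbon, with one hydrogen and the acetyl group in the acetyl member and two hydrogens in the hydrogen member.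

The two barriers have one kind of zero: the separated molecules; one set of geometries, from B3LYP-D3(BJ)/def2-SVP, serves both levels; a gap is called only where it is larger than 1.0 kcal/mol; the kind of energy and the medium stay the same throughout: electronic energy, in the gas phase. For the acetyl member the barrier at B3LYP-D3(BJ)/def2-SVP is 13.2 kcal/mol, for the hydrogen member it is 10.7 kcal/mol; the gap is 2.5 kcal/mol, and the lower barrier is the hydrogen member's. The acetyl member's barrier stands at 16.4 kcal/mol and the hydrogen member's at 14.3 kcal/mol at ωB97M-V/def2-TZVP, a gap of 2.1 kcal/mol with the hydrogen member as the lower. The acetyl member's barrier moves by +3.2 kcal/mol from B3LYP-D3(BJ)/def2-SVP to ωB97M-V/def2-TZVP, the hydrogen member's by +3.6 kcal/mol; the gap, the hydrogen member's barrier less the acetyl member's, goes from -2.5 kcal/mol to -2.1 kcal/mol: a move of 0.4 kcal/mol. For the 327 pairs counted in this class, which 313 reactions make up, a single barrier moves by a median of 3.5 kcal/mol, the gap of a pair by a median of 0.4 kcal/mol, signs left aside; eight of ten gaps keep within 1.1 kcal/mol; 226 of the pairs have a gap that is called at B3LYP-D3(BJ)/def2-SVP: at ωB97M-V/def2-TZVP the order is kept in 209 of these, turned round in 4 and too close to call in 13; the count holds this pair too. Turning to a further pair of the class, what the gap is at B3LYP-D3(BJ)/def2-SVP serves as the estimate at ωB97M-V/def2-TZVP, and 1.1 kcal/mol is what eight of ten keep within; against a gap's 0.4 kcal/mol, a barrier's own median move is 3.5 kcal/mol: twice as much or more; how true either level is lies outside these numbers. The gap of this pair moves by 0.4 kcal/mol, which lies within the 1.1 kcal/mol of eight in ten; the hydrogen member has the lower barrier at B3LYP-D3(BJ)/def2-SVP and at ωB97M-V/def2-TZVP alike: the order holds.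

How often such an estimate holds was counted on some computed cases of the class; for further cases it may hold less often.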